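What barrier does the step `C/[C:3](=[N:7]/[NH:2]N)[CH:9](C)C>>C[CH2:9]C.C[C-:3]=[N+:7]=[N:2]N` have at two levels of calculation, and what is to be allowed on a next step of its class? This step is classed by the bonds that change in it: a carbon-hydrogen bond forms, a carbon-carbon bond breaks, a hydrogen-nitrogen bond breaks and a nitrogen-nitrogen single bond becomes a double bond; the other members are steps that start from one molecule, taken from a public data set and computed anew, that share this pattern. Of a structure only the changing bonds, and which of them have an atom in common, decide on membership; 10 non-hydrogen atoms is the largest member's size.

The bonds to be made and broken are these: C9-H2 forms, C9-C3 breaks and N2-H2 breaks, while N2-N7 rises to a double bond. The reactant is one open chain with no ring and no formal charge. C3 is doubly bonded to N7 and carries a methyl group and C9. C9 bears one hydrogen and two methyl groups, and with them forms an isopropyl group on C3. N7 is singly bonded to N2, and N2 holds H2 and an amino group. In the drawn chain, N2, N7 and C3 stand between H2 and C9. One molecule gives two products. The first is propane, whose central carbon C9 now bears the former H2 in the place of C3. The second is an open chain in which C3 bears the methyl group and a formal negative charge, N7 bears a formal positive charge between its double bonds to C3 and N2, and N2 keeps the amino group as its one substituent.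

Gas phase, electronic energies, barriers from the minimum at the reactant end of the path; the geometries come from B3LYP-D3(BJ)/def2-SVP. -0.2 kcal/mol: by so much this step's barrier moves from M06-2X/def2-TZVP, 85.5 kcal/mol, to ωB97M-V/def2-TZVP, 85.3 kcal/mol. Eight of ten of the 57 steps of its class computed alike show a move between -0.5 kcal/mol and +0.4 kcal/mol, with a median of 0.0 kcal/mol: this step lies inside that span. The class's median move is small, 0.0 kcal/mol, so it is the allowance that counts; for a next step of this class computed alike, add the class's median to its barrier at M06-2X/def2-TZVP and allow 0.5 kcal/mol either way for the barrier at ωB97M-V/def2-TZVP: eight of ten or more of the counted steps lay inside. If nothing is added, this step's barrier at M06-2X/def2-TZVP is 0.2 kcal/mol off the one at ωB97M-V/def2-TZVP; once the median is added the distance is 0.2 kcal/mol (the sum: 85.5 kcal/mol): within the allowance. This step is one of the 57 steps counted.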